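`[CH3:7][OH:5].FC[CH:1]=[O:6]>>[CH2:7]=[O:5].FC[CH2:1][OH:6]`

`[CH3:7][OH:5].FC(F)C[CH:1]=[O:6]>>[CH2:7]=[O:5].FC(F)C[CH2:1][OH:6]`

As drawn, from left to right, either reaction is an uncatalysed transfer of two hydrogens from an alcohol to a carbonyl group.

The fluoro member and the difluoromethyl member share the same alcohol, methanol, whose carbon C7 bears H7 and whose oxygen O5 bears H5. The partner in each is an aldehyde, with C1 double-bonded to O6. In both reactions, the bonds H7-C1 and H5-O6 form, while H7-C7 and O5-H5 break. C7-O5 rises to a double bond, and C1-O6 drops to a single bond. The one group that is changed stands on the methylene carbon next to C1, an atom that itself gains or loses no bond as drawn: the fluoro member carries a fluorine atom there, the difluoromethyl member a difluoromethyl group. The products are formaldehyde and, from each aldehyde, a primary alcohol that keeps the changed group.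

For either member a barrier is the height above the separated molecules; the geometries come from the gas phase for both media; electronic energy and the level B3LYP-D3(BJ)/def2-SVP hold for every barrier here; at 1.0 kcal/mol or less a gap counts as too close to call. The fluoro member comes to a barrier of 19.6 kcal/mol in the gas phase, the difluoromethyl member to one of 20.5 kcal/mol: 0.9 kcal/mol apart, and so too close to call. In a conductor-like polarizable continuum model of toluene the calculation gives 20.9 kcal/mol for the fluoro member and 22.0 kcal/mol for the difluoromethyl member; the gap is 1.1 kcal/mol, and the lower barrier is the fluoro member's. The change from the gas phase to the conductor-like model of toluene moves the fluoro member's barrier by +1.3 kcal/mol and the difluoromethyl member's by +1.5 kcal/mol; taken as the difluoromethyl member's barrier less the fluoro member's, the gap is +0.9 kcal/mol in the gas phase and +1.1 kcal/mol in the conductor-like model of toluene, a move of 0.2 kcal/mol. Over 250 counted pairs, made of 226 reactions of this class, barriers move by 1.4 kcal/mol in the median, gaps by 0.2 kcal/mol, each taken without its sign; in eight of ten pairs the gap moves by 0.5 kcal/mol at most; the order that is called in the gas phase, in 136 pairs, stands in the conductor-like model of toluene in 121, is turned round in none and is too close to call in 15; this pair is one of those counted. For a further pair of this class, the gap in the conductor-like model of toluene is estimated as the gap in the gas phase, plus or minus 0.5 kcal/mol in eight cases of ten; a single barrier is another matter: its median move, 1.4 kcal/mol, is at least twice the gap's, 0.2 kcal/mol; these numbers are on the change of medium alone, not on how true the continuum model is. With 0.2 kcal/mol, the move of this pair's gap lies within the 0.5 kcal/mol that eight of ten keep; the order of the two is too close to call in the gas phase and called in the conductor-like model of toluene, with the fluoro member the lower.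

How often such an estimate holds was counted on some computed cases of the class; for further cases it may hold less often.

With the geometries unchanged, a better level, ωB97M-V/def2-TZVP, gives gas-phase barriers of 29.0 kcal/mol for the fluoro member and 30.0 kcal/mol for the difluoromethyl member.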